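The step is drawn as `[H]/[N:2]=[CH:4]\C=C.C=[N:5][CH:9](C)[CH3:3]>>C[CH:9]=[CH2:3].C=C[CH:4]([N:5]=C)[NH2:2]`. In the first molecule, C4 bears a vinyl group and a hydrogen and is doubly bonded to N2, which carries one hydrogen of its own. In the second molecule, N5 carries a methylene end through a double bond, and its single bond goes to C9. C9 holds a hydrogen and two methyl groups. One of those methyl groups is C3, with H3 among its hydrogens.

What has to change? On the right-hand side N5 sits on C4 and the former H3 sits on N2, so N5-C4 and H3-N2 are the new bonds, while C3-H3 and C9-N5 break. H3 thus passes from C3 to N2. C4-N2 drops to a single bond, and C9-C3 rises to a double bond. C9 and C3 leave in a separate molecule with the remaining methyl group. At the saddle point the reacting atoms form a ring of six atoms.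

Where do the energies come from? The saddle point and the minima on both sides were optimised at B3LYP-D3(BJ)/def2-SVP, and every other level here is a single point on those geometries. Three things stay open: how high the barrier is, what the reaction energy is, and how far both numbers differ from level to level.

Take the geometry's own level. Barriers are counted from the separated molecules; unless something else is named they are given in electronic energy, in the gas phase, at B3LYP-D3(BJ)/def2-SVP. The calculation finds a barrier in electronic energy above the separated molecules at B3LYP-D3(BJ)/def2-SVP in the gas phase that comes to 61.9 kcal/mol. Between the two sides it has a reaction energy in electronic energy between the separate, relaxed molecules of the two sides at B3LYP-D3(BJ)/def2-SVP in the gas phase that comes to 8.9 kcal/mol.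

What does the dispersion term contribute to the barrier? At B3LYP-D3(BJ)/def2-SVP, in electronic energy, the D3(BJ) dispersion term lowers the barrier, counted from the separated molecules, by 7.9 kcal/mol. One single point leaves that term out, and there the step shows a barrier in electronic energy above the separated molecules at B3LYP/def2-SVP//B3LYP-D3(BJ)/def2-SVP in the gas phase that comes to 69.8 kcal/mol. For the two sides the same single point has a reaction energy in electronic energy between the separate, relaxed molecules of the two sides at B3LYP/def2-SVP//B3LYP-D3(BJ)/def2-SVP in the gas phase that comes to 9.2 kcal/mol.

Two further levels remain. What does M06-2X/def2-TZVP give on the same geometries? The step shows a barrier in electronic energy above the separated molecules at M06-2X/def2-TZVP//B3LYP-D3(BJ)/def2-SVP in the gas phase that comes to 63.4 kcal/mol. Beside it stands a reaction energy in electronic energy between the separate, relaxed molecules of the two sides at M06-2X/def2-TZVP//B3LYP-D3(BJ)/def2-SVP in the gas phase that comes to 7.1 kcal/mol. Set against the geometry's own level, in electronic energy in the gas phase, the change from B3LYP-D3(BJ)/def2-SVP to M06-2X/def2-TZVP//B3LYP-D3(BJ)/def2-SVP raises the barrier, counted from the separated molecules, by 1.5 kcal/mol.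

And ωB97M-V/def2-TZVP, the last one? Here the calculation arrives at a barrier in electronic energy above the separated molecules at ωB97M-V/def2-TZVP//B3LYP-D3(BJ)/def2-SVP in the gas phase that comes to 64.4 kcal/mol. For the two sides it has a reaction energy in electronic energy between the separate, relaxed molecules of the two sides at ωB97M-V/def2-TZVP//B3LYP-D3(BJ)/def2-SVP in the gas phase that comes to 7.4 kcal/mol. Set against the geometry's own level once more, in electronic energy in the gas phase, the change from B3LYP-D3(BJ)/def2-SVP to ωB97M-V/def2-TZVP//B3LYP-D3(BJ)/def2-SVP raises the barrier, counted from the separated molecules, by 2.5 kcal/mol.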